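Look at what the forecaster could see: the structures, the bonds that change, the level, the medium and what was asked. What could it not see? Any number from the calculation. You start from the same place, so here is the step as drawn: `F[C:8](=[CH2:6])[CH2:1][CH2:2][C:4](Cl)=[CH2:5]>>F[C:8]([CH2:6][CH2:5][C:4](Cl)=[CH2:2])=[CH2:1]`.

Read the labels with care. C8 bears the fluorine, is double-bonded to C6 and is joined by a single bond to C1. C4 bears the chlorine, is double-bonded to C5 and is joined by a single bond to C2. C1 and C2 are joined to each other. On the right of the arrow, C6 and C5 are joined, C1-C2 is gone, C6-C8 and C4-C5 have become single bonds, C8-C1 has become a double bond and C2-C4 has become a double bond. So C6-C5 forms and C1-C2 breaks, and the six carbons C6, C8, C1, C2, C4 and C5 all take part.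

The step drawn here, read from left to right, is a Cope rearrangement.

The molecules on the two sides of this step are the same, though atoms have changed places: the step is degenerate.

What would you guess from that alone? The forecaster reasoned that the two sides carried the same constitution, and it concluded that the transition state must be central. The forecaster expected C6-C5 and C1-C2 to have equal lengths there. It reasoned that the fluorine on C8 should draw the array slightly tighter. For the barrier, the forecaster expected a value near that of the unsubstituted parent. It judged that the halogens should do little to the transition state. It expected the inductive pull of the fluorine to add a small amount, and it expected the functional to add slightly as well.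

Now turn to the calculation. What shape does the saddle point take? The calculation finds a chair: the six atoms of the ring lie roughly as in the chair form of cyclohexane, not as in its boat form.

How long are the two key bonds there? Take the new bond: the computed path closes with a C6-C5 distance of 1.54 Å at the product end of the path, and the saddle point has a C6-C5 distance of 1.86 Å at the transition state. The forecast of 1.98 Å for C6-C5 was 0.12 Å too long, which counts as a hit. For the breaking bond, the path opens with a C1-C2 distance of 1.54 Å at the reactant end of the path, and the saddle point has a C1-C2 distance of 1.86 Å at the transition state. The forecast of 1.98 Å for C1-C2 was 0.12 Å too long, which counts as a hit. C6-C5 at the transition state, 1.86 Å, and C1-C2, 1.86 Å, are about the same.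

Lengths give you only part of the story, so you want the bonding as well. Bond orders are Wiberg bond orders in the IAO basis and charges are IAO charges, at B3LYP-D3(BJ)/def2-SVP. At the saddle point you find a bond order of 0.61 for C6-C5 at the transition state and a bond order of 0.61 for C1-C2. Around C8 the ring shows a bond order of 1.33 for C8-C1 and a bond order of 1.33 for C6-C8. Around C4 it shows a bond order of 1.34 for C2-C4 and a bond order of 1.34 for C4-C5.

What of the charges on the two atoms of the new bond? The calculation has C6 with a charge of -0.36 e at the reactant end of the path and C6 with a charge of -0.28 e at the transition state. Its partner shows C5 with a charge of -0.31 e at the reactant end of the path and then C5 with a charge of -0.25 e at the transition state.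

How far have the two bonds come? C6-C5 has covered 62% of the way to its product bond order, and C1-C2 has covered 38% of the way to its product bond order. The two forming and breaking bonds have made 50% of their change in bond order on average. The blind forecast that the transition state would be central holds: the saddle point is central. The path has a single stage.

That leaves the energies, and you need their convention: unless something else is named, an energy here is an electronic energy at ωB97M-V/def2-TZVP on geometries from B3LYP-D3(BJ)/def2-SVP in the gas phase and a barrier is counted from the reactant at its lowest located minimum. Between the two ends of the step lies a 0.0 kcal/mol reaction energy between the reactant and the product, each at its lowest located minimum, in electronic energy at ωB97M-V/def2-TZVP//B3LYP-D3(BJ)/def2-SVP in the gas phase. How high is the climb between them? The calculation gives a 37.3 kcal/mol barrier above the reactant at its lowest located minimum, in electronic energy at ωB97M-V/def2-TZVP//B3LYP-D3(BJ)/def2-SVP in the gas phase. The blind forecast of 36.0 kcal/mol for the barrier in electronic energy above the reactant at its lowest located minimum at ωB97M-V/def2-TZVP//B3LYP-D3(BJ)/def2-SVP in the gas phase was 1.3 kcal/mol too low, which counts as a hit.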